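Look at the two molecules on the board and start with what sits on the reacting atoms. In `C[C:8](C)=[CH:5]Br` the double bond joins C8 to C5. C8 carries two methyl groups, and C5 carries a bromine and a hydrogen. In `[O:6]=[C:1]([O:3][OH:9])C1CC1` a cyclopropane ring sits on the carbonyl carbon C1. C1 holds the carbonyl oxygen O6 and also O3, O3 is joined to O9, and O9 carries the hydrogen H9. Here is the step as drawn: `C[C:8](C)=[CH:5]Br.C1CC1[C:1](=[O:6])[O:3][OH:9]>>C[C:8]1(C)[C@@H:5](Br)[O:9]1.C1CC1[C:1]([OH:6])=[O:3]`.

The step drawn here, read from left to right, is an epoxidation of an alkene by a peracid (the Prilezhaev reaction).

Which bonds have to change? C8-O9 and C5-O9 form, so O9 ends up joined to both alkene carbons. O9-O3 breaks. O9-H9 breaks and H9-O6 forms, so the hydrogen ends up on O6.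

What would you expect from these structures alone? The forecaster reasoned that the two methyl groups would make C8 the more nucleophilic end of the double bond, which is probably mistaken, since methyl groups on C8 push the π electrons toward C5. It thought that the bromine on C5 would push the barrier upward somewhat. The forecaster concluded that C8-O9 should change before O9-O3. It pictured O9 passing to the alkene as H9 migrates to O6 through one cyclic arrangement. The path should then run in one stage through one transition state. The forecaster also reasoned that trading one weak peroxide bond for two strong carbon-oxygen bonds should place the transition state early.

Now you can test all of this, and you need two conventions for that. Unless something else is named, barriers are counted from the complex of the two partners and given in electronic energy, in the gas phase, at B3LYP-D3(BJ)/def2-SVP. Also, by bond order is meant the Wiberg bond order in the IAO basis.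

Begin with the distances around O9, the atom that stands between C8, C5, O3 and H9.

2% of the way along the stretch of the path in which the bonds change, the electronic energy at B3LYP-D3(BJ)/def2-SVP in the gas phase lies 9.5 kcal/mol above the complex of the two partners; C8-O9 measures 2.36 Å (bond order 0.05), C5-O9 measures 2.51 Å (0.04), H9-O6 measures 1.71 Å (0.11), O9-H9 measures 0.99 Å (0.75), O9-O3 measures 1.48 Å (0.91).

Where does the transition state lie? 39% of the stretch of the path in which the bonds change lies before the transition state.

The bonds to watch there are O9-O3 and C8-O9.

39% of the way along the stretch of the path in which the bonds change, the electronic energy at B3LYP-D3(BJ)/def2-SVP in the gas phase lies 19.8 kcal/mol above the complex of the two partners; C8-O9 measures 1.98 Å (bond order 0.33), C5-O9 measures 2.16 Å (0.27), H9-O6 measures 1.60 Å (0.16), O9-H9 measures 1.01 Å (0.70), O9-O3 measures 1.86 Å (0.49).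

How high is this climb? The calculation gives a barrier of 29.3 kcal/mol above the complex of the two partners, in electronic energy at ωB97M-V/def2-TZVP//B3LYP-D3(BJ)/def2-SVP in the gas phase. Beside it stands a barrier of 19.8 kcal/mol above the complex of the two partners, in electronic energy at B3LYP-D3(BJ)/def2-SVP in the gas phase. The blind forecast of 17.0 kcal/mol for the barrier in electronic energy above the complex of the two partners at B3LYP-D3(BJ)/def2-SVP in the gas phase was 2.8 kcal/mol too low.

As for the position of that saddle point, the blind forecast that the transition state would be early holds: judged by how far the bond changes have come at the transition state, 28% on average (under 40% early, over 60% late), the transition state is early; the per cent of the stretch says where it lies on the way, which is another measure.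

Do the bonds change together or one after the other? Along the path O9-H9 lags behind O9-O3. Put figures on those two bonds: O9-O3 has made half of its change by 40% of the stretch of the path in which the bonds change, and O9-H9 has made half of its change by 80% of that stretch.

Now turn to the pair C8-O9 and O9-O3. The blind forecast that C8-O9 would change before O9-O3 along the path has the numbers leaning against it: the bond orders at the transition state put O9-O3 ahead, though the lead is not wide enough on every measure for a firm call.

The forecast that the path would run in one stage holds: the path has a single stage.

Finally, the point at 39% of the stretch of the path in which the bonds change is not the path's end: its energy stands 74.9 kcal/mol above the minimum at the product end of the path. Next comes a reaction energy that comes to -55.1 kcal/mol between the minima at the two ends of the path, in electronic energy at B3LYP-D3(BJ)/def2-SVP in the gas phase.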